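`C[C:4](C)=[O+:2][O-:3].CC(C)C[SH:9]`

Reading the drawing: two methyl groups sit on C4 of the carbonyl oxide, and an isobutyl group sits on S9 of the thiol, in the step written as `C[C:4](C)=[O+:2][O-:3].CC(C)C[SH:9]>>CC(C)C[S:9][C:4](C)(C)[O:2][OH:3]`.

The step drawn here, read from left to right, is an addition of the S-H bond of a single thiol molecule across a carbonyl oxide, computed in the gas phase.

Left side, two molecules. The carbonyl oxide `C[C:4](C)=[O+:2][O-:3]` has C4 double-bonded to O2, carries no hydrogen on C4, and has a chain of two oxygens: O2 bears the formal positive charge, and terminal O3 bears the formal negative charge. The thiol `CC(C)C[SH:9]` has S9 between H9 and the methylene carbon of the isobutyl group. Right side, one molecule: `CC(C)C[S:9][C:4](C)(C)[O:2][OH:3]`, a sulfide and a hydroperoxide in the same structure. Its S9 links that methylene carbon to C4, and C4 has four non-hydrogen neighbours, namely S9, O2 and the two methyl carbons. The oxygen chain runs from C4 through O2 to O3, and H9 caps O3. Both formal charges of the left side are gone in this neutral, uncharged drawing. Two bonds are new on the product side: C4-S9 and O3-H9. One bond is gone: S9-H9. C4-O2 drops to a single bond.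

By reaction energy is meant the difference between the separate, relaxed molecules of the two sides; the energies are electronic, in the gas phase; one set of geometries, optimised at B3LYP-D3(BJ)/def2-SVP, serves both levels. This step's reaction energy is -41.3 kcal/mol at B3LYP-D3(BJ)/def2-SVP and -36.2 kcal/mol at B3LYP-D3(BJ)/def2-TZVP; the shift is +5.1 kcal/mol. For this class (92 counted steps), the shift has a median of +6.0 kcal/mol, eight of ten from +5.2 kcal/mol to +7.4 kcal/mol; not among those counted, this step lies under that span. For a further step in this class, the class's rule gives that step's reaction energy at B3LYP-D3(BJ)/def2-TZVP as the one at B3LYP-D3(BJ)/def2-SVP plus 6.0 kcal/mol; 1.4 kcal/mol is the margin, that span's farthest reach from its median; what the margin covers is the shift's spread among the counted steps, not the error of either level. On this step: -41.3 kcal/mol plus 6.0 kcal/mol gives -35.3 kcal/mol; the value computed at B3LYP-D3(BJ)/def2-TZVP is -36.2 kcal/mol, a gap of 0.9 kcal/mol, inside the margin; if the 6.0 kcal/mol is left out, the gap comes to 5.1 kcal/mol; a step beyond the span's end nearer the median can still lie inside the margin, which is the span's longer side.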